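`O=[N+]([O-])c1cccc([C:5](=[O:2])[CH2:3][B:4]2OCCCO2)c1`

In the reactant, the ketone carbon C5 carries the carbonyl oxygen O2, the methylene carbon C3 and a benzene ring with a nitro group in the meta position. C3 bears two hydrogens and is bonded to C5 on one side and to the boron atom B4 on the other. B4 belongs to a six-membered ring: it is bonded to two ring oxygens, and a chain of three methylene carbons links these oxygens. Its third bond is the one to C3. The only formal charges in the drawing stand on the nitrogen and one oxygen of the nitro group. The reaction as drawn is `O=[N+]([O-])c1cccc([C:5](=[O:2])[CH2:3][B:4]2OCCCO2)c1>>O=[N+]([O-])c1cccc([C:5]([O:2][B:4]2OCCCO2)=[CH2:3])c1`. The step drawn here, read from left to right, is a 1,3-shift of boron from carbon to oxygen in an alpha-boryl ketone. In the reactant, B4 and O2 are unbonded and are connected only through C3 and C5. Four bonds change along this chain of atoms. B4-C3 breaks and B4-O2 forms, while C3-C5 rises to a double bond and C5-O2 drops to a single bond. The product has a new boron-oxygen bond and a new carbon-carbon double bond: O2 now bridges C5 and B4, B4 bears three oxygens and no carbon, and C3 is a methylene end. Gas phase, electronic energies, barriers from the reactant at its lowest located minimum; the geometries come from B3LYP-D3(BJ)/def2-SVP. At B3LYP-D3(BJ)/def2-SVP this step's barrier is 29.1 kcal/mol, at ωB97M-V/def2-TZVP 27.6 kcal/mol: a move by -1.5 kcal/mol. The 88 steps of its class computed alike show -1.7 kcal/mol in the median for that change, eight of ten between -2.7 kcal/mol and -0.8 kcal/mol: this step lies inside that span. The barrier at ωB97M-V/def2-TZVP of a next step computed alike is estimated by its barrier at B3LYP-D3(BJ)/def2-SVP with the class's median added, give or take 1.0 kcal/mol: for eight of ten or more of the counted steps the allowance was enough. With no median added, this step's two barriers, 29.1 kcal/mol and 27.6 kcal/mol, are 1.5 kcal/mol apart; the class's median added gives a sum of 27.4 kcal/mol, 0.2 kcal/mol away: within the allowance. This step belongs to the 88 steps counted.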